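A: Here is the drawing: `COc1c[cH:6][c:8]2c(c1)o[n:2][c:5]2-[c:9]1[c:1]([O:3]C)cc(OC)c(Cl)[cH:7]1`. Start at the left end, with the methoxy group on the benzene ring.

B: Walk along that ring and you reach the carbon bearing H6, then its neighbour C8, a fusion atom. The ring fused there holds an oxygen bonded to N2, and N2 is bonded to C5, which is bonded to C8.

A: From C5 the single bond C5-C9 leads out to a second benzene ring. Going round it, I find C1 with its methoxy oxygen O3, a further methoxy group, a chlorine, and then C7 with H7.

B: OrbMol v2 (a neural network potential) supplied the coordinates and energies.

A: What flanks the bond we care about?

B: Of the four atoms beside the axis, N2 is bare, C8 belongs to a fused ring, C7 bears a hydrogen and C1 bears a methoxy group.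

A: And how does this part of the molecule move?

B: The motion is a rotation about the bond that joins two aromatic rings, through the flat form.

A: Which atoms meet as the two rings line up?

B: Going through the plane brings C8 past C7 and N2 past C1.

A: What does the turn look like at the three points?

B: The twist about C5-C9 reads 0° at the transition state, against about 50° in the first minimum and about 50° in the second minimum. The dihedral angle C8-C5-C9-C1 measures 180° in the transition state.

A: How tight are the two passages?

B: Where C8 passes C7, H6···H7 closes to 1.85 Å at the saddle. Where N2 passes C1, the nearest approach is N2···O3 at 2.61 Å.

A: Does the skeleton around the axis respond?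

B: At the saddle point the angle C8-C5-C9 comes to 129°; it is 127° in the first minimum and 127° in the second minimum.

A: Whose energies stand behind these shapes?

B: The potential imitates ωB97M-V/def2-TZVPD.

A: And the axis itself, what does it do?

B: C5-C9 passes from 1.47 Å in the first minimum to 1.48 Å at the transition state and to 1.47 Å in the second minimum.

A: What does the whole passage cost?

B: The scale is gas-phase electronic energy, from the starting minimum. The route takes a climb of 3.0 kcal/mol to the saddle point. The path started from one initial conformer.

A: And how do the two ends compare?

B: The end minus the start is 0.0 kcal/mol, too little to call one the lower. A second flat form, C8 beside C1, was left out.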